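You asked what happens when this amide turns, and the answer begins with what holds still: on both sides of the step, the quinoline core, its methoxy, methyl and hydroxyl groups, and the dimethylphenyl ring at the far end of the chain all keep every bond they have. Here is the molecule: `COc1ccc2nc(C)[c:2]([NH:6][C:5](=[O:1])[C:8](Nc3cc(C)cc(C)c3)=[O:7])c([OH:3])c2c1`.

No bond forms or breaks: this is a turn around the bond from carbon to nitrogen of an N-aryl amide. The moving part is C5-N6, the bond between the amide carbon and its nitrogen. The neural network potential OrbMol v2 produced both geometries and energies. Now take stock of the atoms around that bond. N6 carries H6 and the ring carbon C2. C5 carries the carbonyl oxygen O1 and also C8, which begins the neighbouring amide. C8 holds its own carbonyl oxygen, O7, and a nitrogen leading out to the dimethylphenyl ring. On the quinoline, the ring carbon beside C2 bears the hydroxyl group, and H3 is the hydrogen of that group.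

The drawing leaves some things open. What faces O1 before and after the turn? How far does the axis bond stretch on the way up, and what does N6 do at the top? When H6 swings away, does O7 find another partner? And how much energy does the top cost?

Read the angles first. The side of O1 is held by C2 at the start and by H6 at the end. The torsion angle O1-C5-N6-H6 goes from about 175° at the start to 75° at the saddle point and to about 0° at the end. The dihedral angle O1-C5-N6-C2 reads -59° in the transition structure, against about 5° at the start and about -150° at the end. At the transition state C2 and H6 straddle the carbonyl plane and lean toward O1.

Next come the bonds and the nitrogen. C5-N6 goes from 1.35 Å at the start to 1.42 Å at the saddle and to 1.36 Å at the end. At the saddle point the angle sum at N6 comes to about 345°; it is 359° at the start and 353° at the end. C5-O1 passes from 1.21 Å through 1.20 Å at the saddle to 1.22 Å. C5-C8 is 1.54 Å at the start, 1.55 Å in the transition structure and 1.54 Å at the end.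

Now look past C5 to the neighbouring carbonyl. The contact H6···O7 stands at 3.4 Å in the transition structure, against 2.2 Å at the start and 3.8 Å at the end. H3···O7 goes from 4.0 Å at the start to 2.0 Å at the transition state and to 1.8 Å at the end.

The potential mimics ωB97M-V in def2-TZVPD. That leaves the cost of the turn, and one line tells you how to read it. Gas-phase electronic energy is meant, counted from the starting minimum. The turn asks for an 18.7 kcal/mol barrier. A single starting conformer underlies the barrier. The final form meets a return barrier of 14.1 kcal/mol. Counted from the start, the final form is 4.6 kcal/mol higher.

Just one of the two paths over the top was computed.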